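How far does the barrier of this step of allene move between the two kinds of calculation, and what should I allow for on a next step of its class?

Start from the groups at the reacting atoms in the drawing, `C=[C:1]=[CH2:8].CN(N)[C:3](=O)[O:2]C>>C=[C:1]([O:2]C)[CH2:8][C:3](=O)N(C)N`. The steps of one class all share one pattern of changing bonds between the same elements; in this step a carbon-carbon bond forms, a carbon-oxygen bond forms, a carbon-oxygen bond breaks and a carbon-carbon double bond becomes a single bond; the members are steps that start from two molecules, taken from a public data set and computed anew. For the class it counts which bonds change and which of them share an atom, nothing else in the molecules; no member has more than 10 non-hydrogen atoms.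

Allene, `C=[C:1]=[CH2:8]`, is three carbons in a row joined by two double bonds: C1 is the central carbon, with no hydrogen on it, and C8 is one of the two methylene ends. Its partner, `C[O:2][C:3](=O)N(C)N`, has a carbonyl carbon, C3, that bears the carbonyl oxygen, the methoxy oxygen O2 and a nitrogen. That nitrogen carries a methyl group and an amino group.

Two bonds form: C8-C3 joins the methylene end of allene to the carbonyl carbon, and C1-O2 joins the central carbon of allene to the methoxy oxygen. C3-O2 breaks, which parts the methoxy oxygen from the carbonyl carbon, and C8-C1 drops to a single bond. At the saddle point the reacting atoms C1, C8, C3 and O2 form a ring of four atoms.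

In the product, `C=[C:1]([CH2:8][C:3](=O)N(C)N)[O:2]C`, C1 now bears the methoxy group and a double bond to the other methylene end, C8 is a methylene link, and C3 is the carbonyl carbon of a hydrazide.

Gas phase, electronic energies, barriers from the separated molecules; the geometries come from B3LYP-D3(BJ)/def2-SVP. This step's barrier reads 60.7 kcal/mol at B3LYP/def2-SVP and 52.7 kcal/mol at B3LYP-D3(BJ)/def2-SVP, a move by -8.0 kcal/mol. Its class, 179 steps computed alike, has a median of -6.4 kcal/mol for that change, with eight of ten from -8.1 kcal/mol to -5.2 kcal/mol: this step lies inside that span. For a next step computed alike expect the barrier at B3LYP-D3(BJ)/def2-SVP within 1.7 kcal/mol of its barrier at B3LYP/def2-SVP plus the class's median: the sum lay that near in eight of ten or more of the steps counted. Left as it stands, this step's 60.7 kcal/mol at B3LYP/def2-SVP lies 8.0 kcal/mol from its barrier at B3LYP-D3(BJ)/def2-SVP; the sum with the median, 54.3 kcal/mol, is 1.6 kcal/mol off, within the allowance. This step is one of the 179 steps counted.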